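`[CuH:3]<-1<-2(<-[CH:1](=[CH2:4]1)Cn1cc(nn1)CN1C(c3ccccc3C1=O)=O)<-[P](C(C)C)(C(C)C)CC[P]2(C(C)C)C(C)C`

My organic partner is a terminal alkene, and it is bound side-on to Cu3 through C1 and C4. I write the step down first: `[CuH:3]<-1<-2(<-[CH:1](=[CH2:4]1)Cn1cc(nn1)CN1C(c3ccccc3C1=O)=O)<-[P](C(C)C)(C(C)C)CC[P]2(C(C)C)C(C)C>>[Cu:3]<-1([CH2:4][CH2:1]Cn2nnc(CN3C(=O)c4ccccc4C3=O)c2)<-[P](C(C)C)(C(C)C)CC[P]1(C(C)C)C(C)C`. C4 is the end carbon. C1 carries a methylene group, and that leads to an aromatic ring rich in nitrogen, with a cyclic imide at the far end of the chain. What sits on the metal? H3 is bonded to Cu3 as a hydride, and in the starting complex Cu3 holds bis(diisopropylphosphino)ethane. What happens here is the shift of a hydride from copper to the inner carbon of a bound alkene. Which atoms move? As drawn, C1-H3 forms while Cu3-H3 and Cu3-C1 break. The energies and structures stem from the neural network potential OrbMol v2; the potential was trained to reproduce ωB97M-V/def2-TZVPD, and geometries and energies carry a correction from a small network, which learned at that level from related steps but from none that leave copper on the end carbon. Which way does the hydride add? The drawing fixed the direction of addition, the calculation did not choose it, and the direction with Cu3 on C1 is not part of this account. Does anything else in the molecule react? No other reactive group of the molecule was tried. Which spin state do I take? The complex was computed as a singlet throughout. Now I walk the shape. What does Cu3 do with H3? In the starting form Cu3-H3 is 1.58 Å, at the top of the barrier 1.61 Å. And with C1? Cu3-C1 is 2.10 Å in the starting form and 2.08 Å at the top of the barrier. What happens to the alkene itself? C1-C4 goes from 1.37 Å in the starting form to 1.42 Å at the top of the barrier. How is H3 placed on its new partner? C1-H3 comes to 1.66 Å at the top of the barrier. In the final form Cu3 carries an alkyl group through C4. What can I say of its geometry? Bond lengths at the end are not given, as too few were checked. Now I turn to the energies. Gas-phase electronic energy is meant, counted from the first minimum. I climb to a saddle point 5.9 kcal/mol above the start. One starting conformer underlies the barrier. Then I go on down the path. The second minimum sits 17.8 kcal/mol below the first. The final form then faces an activation barrier of 23.7 kcal/mol for the way back. One note remains for my ledger. The electronic energies include no zero-point energy, while a hydrogen moves in this step.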